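What could the forecaster see, and what could it not? It saw the structures and the bonds that change, and it saw no number of the calculation. The reaction as drawn is `CC1(C)[C@@]2(C)[C@@H](C[C@@H]1CC2)OC(=O)C[N:7](CC)CC.[CH2:6](C=C)[Br:5]>>O(C(C[N+:7](CC)(CC)[CH2:6]C=C)=O)[C@@H]1C[C@H]2C([C@]1(C)CC2)(C)C.[Br-:5]`. The change drawn is a halide displacement at carbon by a tertiary amine. On the left, N7 carries two ethyl groups and a methylene that bears the ester group, and C6 carries Br5 and a vinyl group. On the right, N7 bears a positive formal charge and bromide stands as an anion. N7-C6 forms and C6-Br5 breaks. What has to be known, then? Three things: the height of the barrier, and the lengths of N7-C6 and C6-Br5 at the transition state.

What can be reasoned from the drawings alone? The forecaster reasoned that the separation of charge between two neutral partners should raise the barrier. It expected that the bromide would have to move out from C6 before the growing ion pair felt any attraction. The forecaster argued that the vinyl group should stabilize C6 in the transition structure. It expected help from bromide as a good leaving group and from a primary carbon at C6. The forecaster thought the ester group should weaken N7 somewhat as a nucleophile. What of the surroundings of the leaving bromide? The forecaster reasoned that the ester carbonyl and the alkyl hydrogens could ease its departure and trim the barrier a little. The forecaster weighed these reasons and concluded with one figure for the barrier. How stretched should the bonds be? The forecaster expected C6-Br5 to be stretched clearly beyond its usual length. It expected N7-C6 to be clearly longer than a finished bond.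

What does the barrier come to? Values are gas-phase electronic energy, measured from the complex of the two partners, unless said otherwise. The source of the coordinates and energies is OrbMol v2 (a neural network potential). Here the calculation arrives at a barrier of 32.0 kcal/mol. The blind guess of 19.0 kcal/mol for the barrier lies 13.0 kcal/mol under the calculated value. One initial conformer lies behind the barrier.

The next thing to ask is how much bonding the transition state has across each changing bond. GFN2-xTB supplied the Wiberg bond orders and the charges. The optimised structure shows a bond order of 0.35 for N7-C6 at the transition state and a bond order of 0.43 for C6-Br5.

And the lengths? The reactant side has a C6-Br5 distance of 1.97 Å at the start of the path. The saddle point has C6-Br5 at 2.62 Å in the transition state. The guess of 2.50 Å for C6-Br5 is 0.12 Å shorter than the calculated value.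

What of the new bond? The product has N7-C6 at 1.53 Å at the path's product end. The saddle point shows an N7-C6 separation of 2.01 Å at the saddle point. The forecast of 2.12 Å for N7-C6 is 0.11 Å longer than the calculated value. The potential was built to copy ωB97M-V with def2-TZVPD.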